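In the reaction `Clc1cccc([C:9]#[N+:3][O-:1])c1.CC(=O)[C:7]#[CH:6]>>CC(=O)[c:7]1[c:9](-c2cccc(Cl)c2)[n:3][o:1][cH:6]1`, a chlorinated phenyl ring sits on C9, which is bonded to N3, and N3 is bonded to O1; on the other partner an acetyl group sits on C7, and C6 carries a hydrogen. Two new bonds form, C9-C7 and O1-C6, so a ring of five atoms closes: C7, C9, N3, O1 and C6.

As drawn, from left to right, this step is a 1,3-dipolar cycloaddition of a nitrile oxide to an alkyne.

From the structures one would expect C6 to prefer a bond to C9. The forecaster judged the orientation as drawn to be the electronically less favoured one, and it expected that orientation to push the barrier up. The forecaster also expected a strongly negative reaction energy from trading two pi bonds for two sigma bonds and closing an aromatic ring.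

The setting, unless another is named: electronic energy, ωB97M-V/def2-TZVP//B3LYP-D3(BJ)/def2-SVP, the gas phase, with a barrier measured from the separated molecules. The calculation finds a barrier that comes to 9.9 kcal/mol in electronic energy above the separated molecules at ωB97M-V/def2-TZVP//B3LYP-D3(BJ)/def2-SVP in the gas phase. The blind forecast of 15.0 kcal/mol for the barrier in electronic energy above the separated molecules at ωB97M-V/def2-TZVP//B3LYP-D3(BJ)/def2-SVP in the gas phase was 5.1 kcal/mol too high.

Zero-point energy is the vibrational energy that a molecule keeps even at absolute zero. With that term included, the saddle point has a barrier that comes to 10.6 kcal/mol in electronic energy with zero-point energy above the separated molecules at ωB97M-V/def2-TZVP//B3LYP-D3(BJ)/def2-SVP in the gas phase. Enthalpy brings a barrier that comes to 10.2 kcal/mol in enthalpy above the separated molecules at ωB97M-V/def2-TZVP//B3LYP-D3(BJ)/def2-SVP in the gas phase. The next kind of energy is free energy, which yields a barrier that comes to 23.1 kcal/mol in free energy (harmonic, 1 atm) above the separated molecules at ωB97M-V/def2-TZVP//B3LYP-D3(BJ)/def2-SVP in the gas phase. The treatment of the low modes then comes in, with a barrier that comes to 24.1 kcal/mol in free energy (low modes after Grimme, 1 atm) above the separated molecules at ωB97M-V/def2-TZVP//B3LYP-D3(BJ)/def2-SVP in the gas phase. A change of standard state leads to a barrier that comes to 21.2 kcal/mol in free energy (harmonic, 1 M) above the separated molecules at ωB97M-V/def2-TZVP//B3LYP-D3(BJ)/def2-SVP in the gas phase. Both changes in combination leave a barrier that comes to 22.2 kcal/mol in free energy (low modes after Grimme, 1 M) above the separated molecules at ωB97M-V/def2-TZVP//B3LYP-D3(BJ)/def2-SVP in the gas phase.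

The structures can also stay fixed while the method changes. Keeping the structures of the saddle point and of the minima on both sides as B3LYP-D3(BJ)/def2-SVP gave them, the barrier in electronic energy above the separated molecules in the gas phase is 6.2 kcal/mol at B3LYP-D3(BJ)/def2-SVP, 4.3 kcal/mol at B3LYP-D3(BJ)/6-31G(d), 8.7 kcal/mol at B3LYP-D3(BJ)/def2-TZVP, 9.7 kcal/mol at ωB97X-D/def2-SVP and 9.9 kcal/mol at ωB97M-V/def2-TZVP. Step by step, in electronic energy in the gas phase, the change from B3LYP-D3(BJ)/def2-SVP to B3LYP-D3(BJ)/6-31G(d)//B3LYP-D3(BJ)/def2-SVP lowers the barrier, counted from the separated molecules, by 1.9 kcal/mol. Next, in electronic energy in the gas phase, the change from B3LYP-D3(BJ)/def2-SVP to B3LYP-D3(BJ)/def2-TZVP//B3LYP-D3(BJ)/def2-SVP raises the barrier, counted from the separated molecules, by 2.5 kcal/mol. The last of these comparisons is that in electronic energy in the gas phase, the change from B3LYP-D3(BJ)/def2-SVP to ωB97X-D/def2-SVP//B3LYP-D3(BJ)/def2-SVP raises the barrier, counted from the separated molecules, by 3.5 kcal/mol.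

Continuum solvent comes last. For toluene, at B3LYP-D3(BJ)/def2-SVP, in electronic energy, a conductor-like polarizable continuum model of toluene in place of the gas phase raises the barrier, counted from the separated molecules, by 1.5 kcal/mol, and at B3LYP-D3(BJ)/def2-SVP, in electronic energy, the SMD (solvation model based on density) continuum model of toluene in place of the gas phase raises the barrier, counted from the separated molecules, by 2.5 kcal/mol. For acetonitrile, at B3LYP-D3(BJ)/def2-SVP, in electronic energy, a conductor-like polarizable continuum model of acetonitrile in place of the gas phase raises the barrier, counted from the separated molecules, by 2.8 kcal/mol, and at B3LYP-D3(BJ)/def2-SVP, in electronic energy, the SMD (solvation model based on density) continuum model of acetonitrile in place of the gas phase raises the barrier, counted from the separated molecules, by 3.0 kcal/mol.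

Beyond the saddle point, the path leads to the product. The path shows a reaction energy that comes to -73.5 kcal/mol in electronic energy between the minima at the two ends of the path at B3LYP-D3(BJ)/def2-SVP in the gas phase. The step has a reaction energy that comes to -79.3 kcal/mol in electronic energy between the minima at the two ends of the path at ωB97M-V/def2-TZVP//B3LYP-D3(BJ)/def2-SVP in the gas phase. The two sides give a reaction energy that comes to -85.2 kcal/mol in electronic energy between the separate, relaxed molecules of the two sides at ωB97M-V/def2-TZVP//B3LYP-D3(BJ)/def2-SVP in the gas phase. The blind forecast of -70.0 kcal/mol for the reaction energy in electronic energy between the separate, relaxed molecules of the two sides at ωB97M-V/def2-TZVP//B3LYP-D3(BJ)/def2-SVP in the gas phase was 15.2 kcal/mol too high.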